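Note to self, reading off `C=[C:3]([C:6](O)=[O:7])[NH:2]N>>C=[C:3]1[O:7][C@:6]1(O)[NH:2]N`: C3 is an alkene carbon with three things on it, the methylene end through its double bond, the hydrazinyl group through N2, and the carboxylic acid carbon C6. C6 is the direct neighbour of C3 and carries the carbonyl oxygen O7 and a hydroxyl group. N2 has one hydrogen and its link to the terminal amino nitrogen. Steps of two public data sets, computed anew, with the same pattern of forming, breaking and order-changing bonds between the same elements make up its class.

The reactant, `C=[C:3]([NH:2]N)[C:6](=[O:7])O`, is an open-chain acrylic acid with the hydrazinyl group on the carbon next to the acid carbon, neutral, with no formal charge on any atom. Four bonds are in play in this single step. N2-C3 breaks and N2-C6 forms. C3-O7 forms in the same step, and C6-O7 drops to a single bond. At the saddle point the reacting atoms N2, C3, C6 and O7 form a ring of four atoms. Untouched as drawn: the methylene double bond on C3, the hydroxyl group on C6, the link from N2 to the terminal nitrogen, and the single bond between the two carbons C3 and C6. No hydrogen changes place anywhere in the drawn structures.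

The product, `C=[C:3]1[O:7][C@:6]1(O)[NH:2]N`, has one new feature: a three-membered ring made of C3, C6 and O7. C3 now bears O7 in place of N2, beside its methylene end, and C6 bears O7, the hydroxyl group and N2 besides C3, which makes it a stereocentre as drawn.

Geometries from B3LYP-D3(BJ)/def2-SVP; on them electronic energies in the gas phase, barriers from the minimum at the reactant end of the path. Between B3LYP/def2-SVP and B3LYP-D3(BJ)/def2-SVP this step's barrier moves by +0.7 kcal/mol: from 94.8 kcal/mol to 95.5 kcal/mol. In its class, 96 steps computed alike, the same change comes to -0.3 kcal/mol in the median and to between -1.0 kcal/mol and +0.2 kcal/mol in eight of ten: this step lies over the upper end of that span. The class's median move, -0.3 kcal/mol, is small: what counts on a next step of this class computed alike is the allowance: the barrier at B3LYP/def2-SVP with the median added came within 0.7 kcal/mol of the barrier at B3LYP-D3(BJ)/def2-SVP in eight of ten or more of these steps. On this step itself 94.8 kcal/mol with the median added gives 94.5 kcal/mol, 1.0 kcal/mol from the 95.5 kcal/mol at B3LYP-D3(BJ)/def2-SVP: outside that allowance; without the median added the miss is 0.7 kcal/mol; this step is one of the 96 steps counted.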